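`CO[c:7]1[cH:8][cH:6]o[cH:9]1.FC[CH:1]=[O:5]`

The ring in which the bonds change has six atoms: C9, C7, C8 and C6 from `CO[c:7]1[cH:8][cH:6]o[cH:9]1`, and C1 and O5 from `FC[CH:1]=[O:5]`, in the exo transition state of the reaction `CO[c:7]1[cH:8][cH:6]o[cH:9]1.FC[CH:1]=[O:5]>>CO[C:7]1=[CH:8][C@H:6]2O[C@@H:9]1[C@H:1](CF)[O:5]2`. Two new bonds close this ring: C9-C1 forms and C6-O5 forms. In the drawn product, C7-C8 rises to a double bond, C9-C7 drops to a single bond, C8-C6 drops to a single bond and C1-O5 drops to a single bond. The ring oxygen joined to C6 and C9 keeps both of its bonds, and the methoxy group stays on C7.

One group separates the two members. The aldehyde carbon C1 carries a methylene carbon, and this carbon bears fluorine in the fluoro member and a 2-fluorophenyl ring in the 2-fluorophenyl member, `Fc1ccccc1C[CH:1]=[O:5]`. The changed group therefore sits on no reacting atom: it stands one atom away from C1, an atom that gains a bond, and the methoxy-bearing ring is the same in both members.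

How high is the barrier in each member? Which of the two new bonds has come further at each transition state? Where does each step end? What follows is electronic energy at ωB97M-V/def2-TZVP on geometries from B3LYP-D3(BJ)/def2-SVP in the gas phase, with each barrier counted from the separated molecules, wherever nothing else is named. In the calculation, going from the fluoro member to the 2-fluorophenyl member raises the barrier in electronic energy above the separated molecules at ωB97M-V/def2-TZVP//B3LYP-D3(BJ)/def2-SVP in the gas phase by 2.7 kcal/mol, from 15.2 kcal/mol to 17.9 kcal/mol.

At C1, the atom nearest the change, the new bond is C9-C1, and its partner in the same step is C6-O5. The charges are IAO charges and the bond orders are of Wiberg's kind, in the IAO basis, at B3LYP-D3(BJ)/def2-SVP. Comparing these two bonds at each saddle point, at the transition state of the fluoro member, C6-O5 is less advanced than C9-C1, and at the transition state of the 2-fluorophenyl member, C9-C1 is further along than C6-O5. As for the place of the saddle point on the path, the transition state is central in both members. Set side by side, the two members are about the same in the mean share of their change in bond order that the two forming bonds have made, the charge on C9, the charge on C6, the charge on C1, the charge on O5 and the synchronicity, all at the transition state.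

On the product side, the reaction energy in electronic energy between the separate, relaxed molecules of the two sides at ωB97M-V/def2-TZVP//B3LYP-D3(BJ)/def2-SVP in the gas phase for the 2-fluorophenyl member, -5.5 kcal/mol, is higher than that for the fluoro member, -7.9 kcal/mol. How far does the effect on the barrier hang on the method? For the method that supplied the geometries, the barrier in electronic energy above the separated molecules at B3LYP-D3(BJ)/def2-SVP in the gas phase for the fluoro member, 12.8 kcal/mol, is lower than that for the 2-fluorophenyl member, 15.3 kcal/mol.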